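What exactly is drawn? `COB(OC)[C:9]1=[CH:4][C@@H:2]2[C:5](C(F)(F)F)=[CH:10][C@H:3]1[C:6](=O)[O:8]2>>O=[C:6]=[O:8].COB(OC)[c:9]1[cH:3][cH:10][c:5](C(F)(F)F)[cH:2][cH:4]1` C3 carries the carbonyl carbon C6 and is bonded to C9, which bears the boron group with its two methoxy groups. C2 carries the ester oxygen O8 and is bonded to C5, which bears the trifluoromethyl group. Two bonds must break, C3-C6 and C2-O8; `O=C=O` leaves and `COB(OC)c1ccc(C(F)(F)F)cc1` stays. The step drawn here, read from left to right, is a retro-Diels-Alder loss of carbon dioxide from the bicyclic adduct of a 2-pyrone and an alkyne.

What could be said about this before any calculation? The forecaster expected a single cyclic transition state and no intermediate. It judged that the boron group and the trifluoromethyl group would shift the barrier only slightly. The forecaster reasoned that losing a stable gas while forming an arene should need moderate heating, and it guessed its barrier from that. The forecaster argued that the arene and carbon dioxide would both be very stable. It also reasoned that opening the bicyclic framework should release energy, and it expected a strongly downhill reaction.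

What has to be fixed before any height can be quoted? The level is ωB97M-V/def2-TZVP//B3LYP-D3(BJ)/def2-SVP in the gas phase and the energies are given in electronic energy, unless something else is named; a barrier is counted from the reactant at its lowest located minimum. How high is the saddle point on that footing? The calculation finds a barrier of 21.3 kcal/mol in electronic energy above the reactant at its lowest located minimum at ωB97M-V/def2-TZVP//B3LYP-D3(BJ)/def2-SVP in the gas phase. The blind forecast of 26.0 kcal/mol for the barrier in electronic energy above the reactant at its lowest located minimum at ωB97M-V/def2-TZVP//B3LYP-D3(BJ)/def2-SVP in the gas phase lies 4.7 kcal/mol over the calculated value.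

Is that the only figure one could quote for this saddle point? Other kinds of energy belong to it as well. Zero-point energy is the vibrational energy that a molecule keeps even in its lowest state. With it comes a barrier of 19.4 kcal/mol in electronic energy with zero-point energy above the reactant at its lowest located minimum at ωB97M-V/def2-TZVP//B3LYP-D3(BJ)/def2-SVP in the gas phase. Enthalpy brings a barrier of 19.6 kcal/mol in enthalpy above the reactant at its lowest located minimum at ωB97M-V/def2-TZVP//B3LYP-D3(BJ)/def2-SVP in the gas phase. Free energy brings a barrier of 19.3 kcal/mol in free energy (harmonic, 1 atm) above the reactant at its lowest located minimum at ωB97M-V/def2-TZVP//B3LYP-D3(BJ)/def2-SVP in the gas phase. What does the standard state do? The entry for it is a barrier of 19.3 kcal/mol in free energy (harmonic, 1 M) above the reactant at its lowest located minimum at ωB97M-V/def2-TZVP//B3LYP-D3(BJ)/def2-SVP in the gas phase. And the treatment of the low modes? Here the saddle point stands at a barrier of 19.2 kcal/mol in free energy (low modes after Grimme, 1 atm) above the reactant at its lowest located minimum at ωB97M-V/def2-TZVP//B3LYP-D3(BJ)/def2-SVP in the gas phase. Both choices made at once give a barrier of 19.2 kcal/mol in free energy (low modes after Grimme, 1 M) above the reactant at its lowest located minimum at ωB97M-V/def2-TZVP//B3LYP-D3(BJ)/def2-SVP in the gas phase.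

How much hangs on the method, with the geometries left alone? The barrier in electronic energy above the reactant at its lowest located minimum in the gas phase, always with the saddle point and the minima on both sides as optimised at B3LYP-D3(BJ)/def2-SVP, comes to 16.3 kcal/mol at B3LYP-D3(BJ)/def2-SVP, 15.6 kcal/mol at B3LYP-D3(BJ)/6-31G(d), 21.5 kcal/mol at M06-2X/6-311+G(d,p), 20.0 kcal/mol at PBE0-D3(BJ)/def2-SVP and 21.3 kcal/mol at ωB97M-V/def2-TZVP. What does each step away from the geometry's own level do? Going from B3LYP-D3(BJ)/def2-SVP to B3LYP-D3(BJ)/6-31G(d)//B3LYP-D3(BJ)/def2-SVP, in electronic energy in the gas phase, moves the barrier, counted from the reactant at its lowest located minimum, by 0.7 kcal/mol, which counts as about the same. Next, going from B3LYP-D3(BJ)/def2-SVP to M06-2X/6-311+G(d,p)//B3LYP-D3(BJ)/def2-SVP, in electronic energy in the gas phase, raises the barrier, counted from the reactant at its lowest located minimum, by 5.2 kcal/mol. And going from B3LYP-D3(BJ)/def2-SVP to PBE0-D3(BJ)/def2-SVP//B3LYP-D3(BJ)/def2-SVP, in electronic energy in the gas phase, raises the barrier, counted from the reactant at its lowest located minimum, by 3.7 kcal/mol.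

Where does the step lead? The path ends with a -45.5 kcal/mol reaction energy in electronic energy between the minima at the two ends of the path at ωB97M-V/def2-TZVP//B3LYP-D3(BJ)/def2-SVP in the gas phase. The geometry's own level shows a -50.9 kcal/mol reaction energy in electronic energy between the minima at the two ends of the path at B3LYP-D3(BJ)/def2-SVP in the gas phase. The separated molecules show a -41.3 kcal/mol reaction energy in electronic energy between the separate, relaxed molecules of the two sides at ωB97M-V/def2-TZVP//B3LYP-D3(BJ)/def2-SVP in the gas phase. The blind forecast of -55.0 kcal/mol for the reaction energy in electronic energy between the separate, relaxed molecules of the two sides at ωB97M-V/def2-TZVP//B3LYP-D3(BJ)/def2-SVP in the gas phase lies 13.7 kcal/mol under the calculated value.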